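`O=[C:2]1[CH2:6][C@@:8](C2OCCO2)(C(F)(F)F)[O:9]1`

On C8 of the reactant sit a trifluoromethyl group and a dioxolane ring, joined through the ring carbon that lies between its two oxygens and carries one hydrogen; next to C8 stands the methylene carbon C6, and next to that the carbonyl carbon C2: `O=[C:2]1[CH2:6][C@@:8](C2OCCO2)(C(F)(F)F)[O:9]1>>O=[C:2]=[O:9].FC(F)(F)[C:8](C1OCCO1)=[CH2:6]`. As drawn, from left to right, this step is a loss of carbon dioxide from a beta-lactone ([2+2] cycloreversion to an alkene). The reactant `O=[C:2]1[CH2:6][C@@:8](C2OCCO2)(C(F)(F)F)[O:9]1` is a four-membered ring of three carbons and one oxygen, with a carbonyl group in it. Its ring oxygen O9 is bonded to C2 and to C8. The right-hand side holds two molecules. One is carbon dioxide, `O=[C:2]=[O:9]`, made up of C2, O9 and the carbonyl oxygen. The other is the alkene `[CH2:6]=[C:8](C1OCCO1)C(F)(F)F`, with C6 as its methylene end and C8 as the end that bears the trifluoromethyl group and the dioxolane ring. Two bonds break: C6-C2 and C8-O9. C6-C8 rises to a double bond, and O9-C2 rises to a double bond. C2 ends up bonded to two oxygens alone. C8 is a stereocentre as drawn in the reactant, and in the alkene it is a doubly bonded carbon with three partners. All energies are electronic energies in the gas phase; one set of geometries, optimised at B3LYP-D3(BJ)/def2-SVP, serves both levels; reaction energies are differences between the separate, relaxed molecules of the two sides. For this step the calculation gives a reaction energy of -7.2 kcal/mol at B3LYP-D3(BJ)/def2-SVP and of -14.3 kcal/mol at B3LYP-D3(BJ)/def2-TZVP: the reaction energy shifts by -7.1 kcal/mol. In this class, with 172 steps counted, the same change of level shifts the reaction energy by -6.0 kcal/mol in the median, by -6.7 kcal/mol to -5.1 kcal/mol in eight of ten; among those counted, this step lies under that span. On a further step of the class, its reaction energy at B3LYP-D3(BJ)/def2-SVP less 6.0 kcal/mol stands for the one at B3LYP-D3(BJ)/def2-TZVP, usually to within 0.9 kcal/mol, as far as that span reaches from the median; it is the shift's spread that the margin measures: how near either level comes to the true value is another matter. Worked on this step, -7.2 kcal/mol less 6.0 kcal/mol makes -13.2 kcal/mol, against -14.3 kcal/mol at B3LYP-D3(BJ)/def2-TZVP; 1.1 kcal/mol apart, outside the margin.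

How often such an estimate holds was counted on some computed cases of the class; for further cases it may hold less often.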